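Student: how close can someone come to the transition state of this ring closure with nothing but the drawn structures to go on?

Let us begin with what the forecaster could see. It had the two molecules, the product, the list of bonds that change, and the method and medium in which the answer would be counted. It had no energy, no distance and no bond order from the calculation. To name the players: partner A is `C[N-:7][N+:5]#[C:8]C(F)(F)F`, which bears N5, N7 and C8, and partner B is `[CH2:1]=[CH:6]C(N)=O`, which bears C1 and C6. The whole reaction reads `C[N-:7][N+:5]#[C:8]C(F)(F)F.NC(=O)[CH:6]=[CH2:1]>>C[N:7]1[N:5]=[C:8](C(F)(F)F)[C@H:6](C(N)=O)[CH2:1]1`. In partner A the three atoms N7, N5 and C8 stand in a row, with a methyl group on N7 and the trifluoromethyl group on C8. In partner B the amide group stands on C6, and C1 is the bare methylene end. Two new bonds are drawn in the product: C8-C6 forms and N7-C1 forms. That gives the five-membered ring of the product.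

Now the reasoning. The forecaster reasoned that the trifluoromethyl group would make C8 the electrophilic end of partner A, and it thought of N7 as the nucleophilic end. In partner B the forecaster mistakenly pictured C1 as the nucleophilic carbon and C6 as the electrophilic one; the amide group in fact makes C1 the electrophilic end. From that mistaken picture the forecaster concluded that the pairing drawn would not be the best polarity match, and it expected the two new bonds to differ in length at the saddle point. N7-C1 was expected to be the shorter one, since the forecaster thought the nitrogen end would reach the unsubstituted carbon most easily. C8-C6 was expected to stay longer, since the forecaster thought of it as a bond between two substituted carbons. For the energy, the forecaster assumed some repulsion between the amide group and the trifluoromethyl group in the s-cis arrangement, yet it expected the climb from the complex to stay moderate. On the position along the path, the forecaster guessed that the saddle point would come before the bond making is halfway done, and it committed to early.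

Then the calculation, starting with geometry. The reacting atoms form a ring of five atoms at the saddle point, with the amide carbonyl group s-cis to the reacting C1-C6 double bond. Between the two carbons the optimised structure has a C8-C6 distance of 2.41 Å at the transition state. For this carbon-carbon contact, the forecast of 2.45 Å for C8-C6 was 0.04 Å too long, which counts as a hit. The nitrogen end shows an N7-C1 distance of 2.36 Å. The forecast of 2.25 Å for N7-C1 was 0.11 Å too short, which counts as a hit. For scale, the finished ring has a C8-C6 distance of 1.52 Å at the product end of the path and an N7-C1 distance of 1.47 Å.

Distances alone do not tell how much bonding there is, and for that a convention is needed: bond orders are Wiberg bond orders in the IAO basis and charges are IAO charges, at B3LYP-D3(BJ)/def2-SVP. By that count, the bond order of C8-C6 at the transition state, 0.21, and that of N7-C1, 0.22, are about the same. Followed along the whole way, along the path N7-C1 and C8-C6 change together, and the path has a single stage. The calculation also assigns a synchronicity of 0.97 at the transition state.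

How high is the climb? A word on bookkeeping: what follows is electronic energy at ωB97M-V/def2-TZVP on geometries from B3LYP-D3(BJ)/def2-SVP in the gas phase wherever nothing else is named, with each barrier counted from the complex of the two partners. From the complex to the saddle point the calculation finds a barrier of 8.4 kcal/mol in electronic energy above the complex of the two partners at ωB97M-V/def2-TZVP//B3LYP-D3(BJ)/def2-SVP in the gas phase. Set against that figure, the blind forecast of 12.5 kcal/mol for the barrier in electronic energy above the complex of the two partners at ωB97M-V/def2-TZVP//B3LYP-D3(BJ)/def2-SVP in the gas phase was 4.1 kcal/mol too high. Beyond the saddle point comes a -68.7 kcal/mol reaction energy in electronic energy between the minima at the two ends of the path at ωB97M-V/def2-TZVP//B3LYP-D3(BJ)/def2-SVP in the gas phase.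

What remains is where on the path the saddle point lies. Measured by bond order, the two forming bonds have made 21% of their change in bond order on average at the transition state. As to its position, the blind forecast that the transition state would be early holds: this is an early transition state.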